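`[H]/N=[CH:3]\[N:2]=[C:8](\N)[NH:7]C`

Which of N7-C3, C3-N2 and N7-C8 is made and which are broken in `[H]/N=[CH:3]\[N:2]=[C:8](\N)[NH:7]C>>[H]/N=[CH:3]\[NH:7]C.N[C:8]#[N:2]`?

In this step a carbon-nitrogen bond forms, two carbon-nitrogen bonds break and a carbon-nitrogen double bond becomes a triple bond; the steps of its class, steps that start from one molecule, taken from a public data set and computed anew, all share this pattern of bonds between the same elements. Of a structure only the changing bonds, and which of them have an atom in common, decide on membership; 9 non-hydrogen atoms is the largest member's size.

Let us take the answer slowly, starting from the reactant. It is one open chain, with no ring anywhere in it. C8 is the centre of a guanidine unit and carries three nitrogens: an amino group, N7 by a single bond and N2 by a double bond. N7 bears one hydrogen and a methyl group. N2 bears no hydrogen, and a single bond links it to C3. C3 bears one hydrogen and a double bond to an imine nitrogen, which has a hydrogen of its own.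

Now follow the chain from N7 through C8 and N2 to C3: these two ends are three bonds apart. N7-C3 is the bond that is made, and C3-N2 and N7-C8 are the two that are broken. At the saddle point N7, C3, N2 and C8 form a ring of four atoms. The chain then comes apart into two molecules. One is `[H]/N=[CH:3]\[NH:7]C`, a formamidine in which C3 bears N7 in the place of N2. The other is `[N:2]#[C:8]N`, cyanamide, in which C8-N2 is a triple bond and N2 is a terminal nitrogen.

Gas phase, electronic energies, barriers from the minimum at the reactant end of the path; the geometries come from B3LYP-D3(BJ)/def2-SVP.

This step's barrier is 75.1 kcal/mol at B3LYP/def2-SVP and 74.3 kcal/mol at B3LYP-D3(BJ)/def2-SVP: it moves by -0.8 kcal/mol. Of its class 36 steps are computed alike: for them that move has a median of -0.8 kcal/mol, and eight of ten lie between -1.7 kcal/mol and -0.1 kcal/mol: this step lies inside that span. The class's median move, -0.8 kcal/mol, is smaller than the allowance, so it is the allowance that counts; for a next step of this class computed alike, add the class's median to its barrier at B3LYP/def2-SVP and allow 0.9 kcal/mol either way for the barrier at B3LYP-D3(BJ)/def2-SVP: it held in eight of ten or more of these steps. Two distances for this step: 0.8 kcal/mol between its barriers at B3LYP/def2-SVP and at B3LYP-D3(BJ)/def2-SVP as they stand, 0.0 kcal/mol once the median is added (74.3 kcal/mol): the latter is within the allowance. The 36 steps counted include this step.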